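`O=C[C:4]([CH:5]=[CH2:3])=[N+:2]=[N-:8]`

Look at the reactant and you find three groups on one carbon, C4: a formyl group, a vinyl group and a diazo group: `O=C[C:4]([CH:5]=[CH2:3])=[N+:2]=[N-:8]>>O=C[C:4]1=[CH:5][CH2:3][N:8]=[N:2]1`. The step drawn here, read from left to right, is a 1,5-electrocyclisation of a vinyldiazo compound to a 3H-pyrazole. Which atoms react? The two ends of the chain do: N8, the terminal nitrogen with the formal negative charge, and C3, the methylene end of the vinyl group. N2, the nitrogen bound to C4, holds the formal positive charge. What changes between them? C3-N8 forms and closes a five-membered ring of C4, C5, C3, N8 and N2. C5-C4 rises to a double bond, and C3-C5 drops to a single bond. What is new in the product? Its ring holds a nitrogen-nitrogen double bond, C3 is a saturated ring carbon, C4 has a single bond to N2, and the formal charges are gone. Barriers from the reactant at its lowest located minimum, in electronic energy, in the gas phase, on geometries optimised at B3LYP-D3(BJ)/def2-SVP. From B3LYP-D3(BJ)/def2-SVP to ωB97M-V/def2-TZVP this step's barrier goes from 29.0 kcal/mol to 28.9 kcal/mol: by -0.1 kcal/mol. For that change the class's median is +0.7 kcal/mol over 65 steps computed alike; eight of ten lie between -0.4 kcal/mol and +1.1 kcal/mol; this step lies inside that span. The class moves by +0.7 kcal/mol in the median, by less than its allowance; on a single step the median may help or not; what carries over to a next step computed alike is the barrier at B3LYP-D3(BJ)/def2-SVP plus the class's median, with an allowance of 1.1 kcal/mol, as an estimate of the barrier at ωB97M-V/def2-TZVP: of the steps counted, eight of ten or more bear that out. Taken as it is, this step's barrier at B3LYP-D3(BJ)/def2-SVP misses the one at ωB97M-V/def2-TZVP by 0.1 kcal/mol; with the median added it reads 29.7 kcal/mol and misses by 0.8 kcal/mol: within the allowance; for this one step adding the median widens the miss. This step is itself among the 65 steps counted.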